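In `O=[CH:7][N:9]1CC(O)[CH2:5]1>>O=[CH2:7].O[C@@H]1C[N:9]=[CH:5]1` the C7-H5 bond forms, the C5-H5 bond and the N9-C7 bond break, and C5-N9 changes its order.

Its class: steps of two public data sets, computed anew, in which bonds between the same elements form, break and change their order in the same pattern.

What is the starting molecule? `O=[CH:7][N:9]1CC(O)[CH2:5]1` is an azetidine, a four-membered ring of one nitrogen, N9, and three carbons. N9 carries a formyl group, whose carbon is C7. C7 bears a doubly bonded oxygen and one hydrogen. The ring carbon opposite N9 bears a hydroxyl group. The other two ring carbons are methylene groups, each bonded to N9 and to the hydroxyl-bearing carbon. C5 is one of these two, and H5 is one of its two hydrogens. The molecule is neutral and has one molecule's worth of atoms for the whole step: no second reactant takes part.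

Where does H5 go? C5 and C7 are both bonded to N9, so H5 passes between two carbons that share a neighbour. The C5-H5 bond breaks and the C7-H5 bond forms.

What becomes of the nitrogen? The N9-C7 bond breaks, and the formyl carbon is lost from the ring. C5-N9 rises to a double bond. Two bonds break and one forms in this single step. At the saddle point the reacting atoms C7, H5, C5 and N9 form a ring of four atoms.

What comes out? Two molecules do. One is formaldehyde, `[CH2:7]=O`, in which C7 now bears the former H5 beside its original hydrogen. The other is `O[C@H]1[CH:5]=[N:9]C1`, a four-membered cyclic imine, in which C5 bears one hydrogen and the hydroxyl-bearing carbon is drawn with a defined configuration.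

Both barriers are electronic energies in the gas phase, counted from the minimum at the reactant end of the path, on geometries from B3LYP-D3(BJ)/def2-SVP.

-0.2 kcal/mol: by so much this step's barrier moves from M06-2X/def2-TZVP, 91.6 kcal/mol, to ωB97M-V/def2-TZVP, 91.4 kcal/mol.

Among the 86 steps of its class computed alike the median move is -1.1 kcal/mol; between -2.0 kcal/mol and -0.3 kcal/mol lie eight of ten: this step lies over the upper end of that span.

In eight of ten or more of these steps the class's median, added to the barrier at M06-2X/def2-TZVP, gave the barrier at ωB97M-V/def2-TZVP to within 0.9 kcal/mol: on a next step of the class computed alike allow for that much.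

For this step the sum is 90.5 kcal/mol and the barrier at ωB97M-V/def2-TZVP 91.4 kcal/mol: 0.9 kcal/mol apart, within the allowance; the allowance is the longer of the span's two sides, so a step beyond the span's nearer end can still lie within the allowance; without the median added the miss is 0.2 kcal/mol; this step is itself among the 86 steps counted.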